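Which bonds change in the step `c12n(C[C@@](CC(c3cc(C)c[c:3]c3OC[CH:6]=[CH2:2])(C)C)(O)C(F)(F)F)ccc(c1cccc2)=O>>c12c(ccn(C[C@](CC(C)(c3c4OC[CH:6][CH2:2][c:3]4cc(c3)C)C)(C(F)(F)F)O)c2cccc1)=O`, how long are they at the transition state, and how large is the barrier?

C2-C3 forms and C2-C6 becomes single; the drawing shows no bond that breaks. Read left to right, the step is a six-membered ring closure by an aryl radical on an allyl group. C3 is the radical carbon of the aryl ring in the reactant. Its two ring neighbours are a carbon bearing hydrogen and the carbon that carries the oxygen of the allyl group. C2 is the terminal methylene of the allyl group, and C6 is its inner carbon, joined to the methylene on the oxygen. The other neighbour of the oxygen-bearing ring carbon holds the side chain with the hydroxyl and trifluoromethyl groups. In the product, the new ring runs through the oxygen, and C6 carries the open valence.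

How close do C2 and C3 come at the saddle point, and how much has C2-C6 stretched there? The allyl group in the drawing has a C2-C6 length of 1.32 Å in the path's first minimum. The saddle point shows C2-C3 at 2.32 Å at the transition state, next to a C2-C6 distance of 1.34 Å in the transition state. The closed ring has C2-C3 measuring 1.51 Å in the path's last minimum, beside C2-C6 of length 1.48 Å at the product end.

What does reaching this transition state cost, and what is the energy balance of the step? For the answer, the measure is gas-phase electronic energy, from the starting minimum. The source of both geometries and energies is OrbMol v2, a neural network potential. The climb comes to a barrier of 6.8 kcal/mol. The balance of the whole step is a reaction energy of -39.8 kcal/mol between the minima at either end. The path started from one initial conformer. The potential was fitted to ωB97M-V/def2-TZVPD.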